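`c1ccc([C:1]([CH:5]=[CH2:9])=[CH2:8])cc1.O=[N+]([O-])[C:2]#[C:6]C(F)(F)F`

Reading the structures first. The phenyl group sits on C1, which also carries the methylene end C8 and the vinyl unit C5-C9. On the other partner, the nitro group sits on C2 and the trifluoromethyl group on C6, and these two carbons share the triple bond. The reaction as drawn:

`c1ccc([C:1]([CH:5]=[CH2:9])=[CH2:8])cc1.O=[N+]([O-])[C:2]#[C:6]C(F)(F)F>>O=[N+]([O-])[C:2]1=[C:6](C(F)(F)F)[CH2:9][CH:5]=[C:1](c2ccccc2)[CH2:8]1`

The step drawn here, read from left to right, is a Diels-Alder reaction with an alkyne as the dienophile.

C9-C6 and C8-C2 form, which closes a six-membered ring. C5-C1 rises to a double bond, C9-C5 and C1-C8 drop to single bonds, and C6-C2 goes from triple to double.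

From the structures one would expect the nitro and trifluoromethyl groups to pull electron density out of the triple bond and make it an excellent partner. The forecaster reasoned that the phenyl group would make the diene somewhat richer. The forecaster judged that a triple bond should be harder to bend, and that the strong withdrawal would compensate. For the overall energy, the forecaster reasoned that trading two pi bonds for two sigma bonds would pay off. It also expected part of the phenyl conjugation to return at the C5-C1 double bond.

Time to attach energies: what follows is electronic energy at ωB97M-V/def2-TZVP on geometries from B3LYP-D3(BJ)/def2-SVP in the gas phase, with each barrier counted from the separated molecules, wherever nothing else is named. The saddle point stands at a barrier of 6.3 kcal/mol at ωB97M-V/def2-TZVP//B3LYP-D3(BJ)/def2-SVP in the gas phase, in electronic energy, above the separated molecules. The blind forecast of 17.0 kcal/mol for the barrier in electronic energy above the separated molecules at ωB97M-V/def2-TZVP//B3LYP-D3(BJ)/def2-SVP in the gas phase turned out 10.7 kcal/mol too high.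

Now the kinds of energy, one at a time. Zero-point energy is the vibrational energy a molecule keeps even at its lowest vibrational level. With that term the calculation has a barrier of 7.2 kcal/mol at ωB97M-V/def2-TZVP//B3LYP-D3(BJ)/def2-SVP in the gas phase, in electronic energy with zero-point energy, above the separated molecules. Next comes a barrier of 6.9 kcal/mol at ωB97M-V/def2-TZVP//B3LYP-D3(BJ)/def2-SVP in the gas phase, in enthalpy, above the separated molecules. Free energy brings a barrier of 21.1 kcal/mol at ωB97M-V/def2-TZVP//B3LYP-D3(BJ)/def2-SVP in the gas phase, in free energy (harmonic, 1 atm), above the separated molecules. For the shift itself, going from electronic energy to free energy (harmonic, 1 atm) at B3LYP-D3(BJ)/def2-SVP in the gas phase raises the barrier, counted from the separated molecules, by 14.8 kcal/mol. The low-mode treatment gives a barrier of 21.9 kcal/mol at ωB97M-V/def2-TZVP//B3LYP-D3(BJ)/def2-SVP in the gas phase, in free energy (low modes after Grimme, 1 atm), above the separated molecules. A change of standard state gives a barrier of 19.2 kcal/mol at ωB97M-V/def2-TZVP//B3LYP-D3(BJ)/def2-SVP in the gas phase, in free energy (harmonic, 1 M), above the separated molecules. With both the low-mode treatment and that standard state, the saddle point sits at a barrier of 20.0 kcal/mol at ωB97M-V/def2-TZVP//B3LYP-D3(BJ)/def2-SVP in the gas phase, in free energy (low modes after Grimme, 1 M), above the separated molecules.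

Now the starting point of the count. The complex is a zero of its own, and from there the calculation has a barrier of 11.1 kcal/mol at ωB97M-V/def2-TZVP//B3LYP-D3(BJ)/def2-SVP in the gas phase, in electronic energy, above the complex of the two partners. The same zero, with low modes and that standard state, carries a barrier of 12.9 kcal/mol at ωB97M-V/def2-TZVP//B3LYP-D3(BJ)/def2-SVP in the gas phase, in free energy (low modes after Grimme, 1 M), above the complex of the two partners. Counted from the complex of the two partners the barrier in electronic energy at B3LYP-D3(BJ)/def2-SVP in the gas phase is 7.3 kcal/mol higher than counted from the separated molecules. Keep basis-set superposition in mind: with a double-zeta basis, partners that sit close use each other's basis functions, so the complex and the saddle point both come out a few kcal/mol too low relative to the separated molecules.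

Where does the step lead? It ends at a -87.6 kcal/mol reaction energy at ωB97M-V/def2-TZVP//B3LYP-D3(BJ)/def2-SVP in the gas phase, in electronic energy, between the separate, relaxed molecules of the two sides. The blind forecast of -45.0 kcal/mol for the reaction energy in electronic energy between the separate, relaxed molecules of the two sides at ωB97M-V/def2-TZVP//B3LYP-D3(BJ)/def2-SVP in the gas phase turned out 42.6 kcal/mol too high. The path shows a -82.8 kcal/mol reaction energy at ωB97M-V/def2-TZVP//B3LYP-D3(BJ)/def2-SVP in the gas phase, in electronic energy, between the minima at the two ends of the path. It also shows a -82.1 kcal/mol reaction energy at B3LYP-D3(BJ)/def2-SVP in the gas phase, in electronic energy, between the minima at the two ends of the path.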